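In `C[O:3][CH2:5]/[N:7]=[CH:6]\C=O>>C[O:3][CH:6](C=O)[N:7]=[CH2:5]` the bond to be made is C6-O3 and the bond to be broken is C5-O3. The bonds that change in this step: a carbon-oxygen bond forms, a carbon-oxygen bond breaks, a carbon-nitrogen single bond becomes a double bond and a carbon-nitrogen double bond becomes a single bond; the members of its class, steps that start from one molecule, drawn from a public data set and recomputed here, share this pattern. In the steps of one class the same bonds change and the same ones share an atom; the members have at most 9 non-hydrogen atoms.

The starting molecule `C[O:3][CH2:5]/[N:7]=[CH:6]\C=O` is an open chain of seven non-hydrogen atoms. O3 is the oxygen of a methoxy group: it carries a methyl group and is joined to C5. C5 is a methylene carbon with two hydrogens, and its remaining bond is a single bond to N7. N7 has no hydrogen and stands between C5 and C6, with its double bond drawn to C6. C6 carries one hydrogen and a formyl group. O3 starts on C5 and ends on C6, two carbons separated by N7. At the saddle point O3, C5, N7 and C6 make up a ring of four atoms. C6-N7 drops to a single bond and C5-N7 rises to a double bond. The product `[CH2:5]=[N:7][CH:6](C=O)[O:3]C` bears a new double bond at the methylene end, C5 with its two hydrogens now joined to N7 alone. C6 now holds four different groups: O3 with its methyl group, the formyl group, N7 and one hydrogen.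

Both barriers count from the minimum at the reactant end of the path, at B3LYP-D3(BJ)/def2-SVP, with geometries and harmonic frequencies of that level, as an ideal gas at 298.15 K and 1 atm; in this class one molecule passes through the saddle point. To reach a free energy of activation the electronic barrier is corrected for zero-point energy, for thermal enthalpy and, through minus the temperature times its change, for entropy. This step's barrier: 62.6 kcal/mol in electronic energy, 60.6 kcal/mol in free energy; the correction is -2.0 kcal/mol. Four in five of 66 counted steps of the class show a correction from -2.9 kcal/mol to -0.5 kcal/mol, median -1.5 kcal/mol; this step's correction lies inside that range. With 1.5 kcal/mol taken off, the electronic barrier met the barrier in free energy within 1.4 kcal/mol in at least four of five counted steps; the same serves for a further step of the class. 62.6 kcal/mol less 1.5 kcal/mol leaves 61.1 kcal/mol; computed: 60.6 kcal/mol; the gap, 0.5 kcal/mol, lies inside the margin.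

How often such an estimate holds was counted on some computed cases of the class; for further cases it may hold less often.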